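In `[Cl:9][C:8][Cl:6].CC(C)(C)[C:1]#[CH:5]>>CC(C)(C)[C:1]1=[CH:5][C@@:8]1([Cl:9])[Cl:6]` two bonds have to be made, C8-C5 and C8-C1, and C5-C1 has to go from a triple bond to a double bond. The step drawn here, read from left to right, is an addition of a singlet carbene to an alkyne (a cyclopropene forms).

The left-hand side holds two molecules. One is dichlorocarbene, `[Cl:9][C:8][Cl:6]`: a single carbon, C8, with two chlorine atoms on it, Cl9 and Cl6, and no other substituent. The other is the alkyne `[CH:5]#[C:1]C(C)(C)C`, whose triple bond joins C1 and C5. C5 is the terminal carbon of the alkyne and carries one hydrogen. C1 carries a tert-butyl group, attached through a quaternary carbon with three methyl groups on it. The two ends of the triple bond thus differ as drawn, with a hydrogen at one end and a tert-butyl group at the other.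

The right-hand side holds one molecule, `CC(C)(C)[C:1]1=[CH:5][C:8]1([Cl:9])[Cl:6]`, in which every atom of both starting molecules is kept. It contains a three-membered ring. The members of that ring are C1, C5 and C8, with C1 and C5 joined by the double bond. C8 carries four bonds in this product: to C5, to C1, to Cl9 and to Cl6. C5 keeps its hydrogen, and C1 keeps its tert-butyl group. No bond is broken in the drawing, and Cl9-C8 and C8-Cl6 are drawn as single bonds on both sides of the arrow.

Both new bonds start from the same atom, C8, which carries the two chlorine atoms on both sides of the arrow. C8-C5 ends at the carbon bearing the hydrogen, and C8-C1 ends at the carbon bearing the tert-butyl group.

A path was traced from the saddle point of this step down to both ends. The question for that path is how far C8-C5 and C8-C1 have come at the saddle point, and where this step stands in its class.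

Counted from the complex of the two partners, the energies are electronic, at B3LYP-D3(BJ)/def2-SVP in the gas phase; how far a bond has come is measured by the share made of its change in Wiberg bond order from end to end of the path. The step has a barrier of 2.8 kcal/mol and a reaction energy of -69.1 kcal/mol. The saddle point in numbers: C8-C5 2.57 Å (bond order 0.26) and C8-C1 2.19 Å (bond order 0.26). At the saddle point the two forming bonds have come 23% of their way on the mean; its class, 45 steps computed alike, has a median of 26%, with eight of ten from 18% to 31%: this step lies inside that span. Of these steps the half with a reaction energy of -66.8 kcal/mol or under has its saddle points at a median of 26%, the other half at 24%: in this class the two halves do not part clearly; this step is of the more downhill half. Taken class by class, 87 classes computed alike: the classes' saddle points lie at a median of 27% in the third with the most downhill median reaction energies (-107.9 kcal/mol to -31.5 kcal/mol), 39% in the middle third, 51% in the third at the uphill end (-9.5 kcal/mol to +39.7 kcal/mol); this step's class, at -66.8 kcal/mol, belongs to the first third; for related steps textbooks know this direction, the more downhill the earlier the saddle point, as the Hammond postulate.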